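Notes to self on what "the barrier" means for this step, `CC[C:1](C)=[N+:4]=[N-:7].O=C(C(F)(F)F)[CH:3]=[CH2:6]>>CC[C@@:1]1(C)[N:4]=[N:7][C@H:3](C(=O)C(F)(F)F)[CH2:6]1`.

Start with the groups. In `CC[C:1](C)=[N+:4]=[N-:7]`, C1 carries an ethyl and a methyl group and is joined to N4, which is joined to the end nitrogen N7. In `O=C(C(F)(F)F)[CH:3]=[CH2:6]`, C3 bears the trifluoroacetyl group and C6 is a plain methylene end. C1-C6 forms and N7-C3 forms, so a ring closes, giving `CC[C@]1(C)C[C@@H](C(=O)C(F)(F)F)N=N1`. At the transition state the reacting atoms form a ring of five atoms, and the carbonyl of the trifluoroacetyl group is s-cis to the reacting C3-C6 double bond.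

The forecaster reasoned that the two alkyl groups on C1 push electron density into the diazo unit. It reasoned that the trifluoroacetyl group makes the methylene end the electrophilic site. The barrier was expected to be low for a cycloaddition of this type. The forecaster thought that the two alkyl groups on C1 would add only a small penalty. For the reaction energy, the forecaster argued that trading two pi bonds for two sigma bonds should release plenty of energy, tempered by the lost stabilisation of the diazo unit and by the fully substituted carbon.

Convention before any energy: energies are given in electronic energy at ωB97M-V/def2-TZVP//B3LYP-D3(BJ)/def2-SVP in the gas phase, unless something else is named, and a barrier is counted from the separated molecules. For the climb to the saddle point the calculation gives a -0.6 kcal/mol barrier in electronic energy above the separated molecules at ωB97M-V/def2-TZVP//B3LYP-D3(BJ)/def2-SVP in the gas phase. The blind forecast of 9.0 kcal/mol for the barrier in electronic energy above the separated molecules at ωB97M-V/def2-TZVP//B3LYP-D3(BJ)/def2-SVP in the gas phase lies 9.6 kcal/mol over the calculated value. The product side comes out with a reaction energy of -40.5 kcal/mol in electronic energy between the separate, relaxed molecules of the two sides at ωB97M-V/def2-TZVP//B3LYP-D3(BJ)/def2-SVP in the gas phase. On that quantity, the blind forecast of -35.0 kcal/mol for the reaction energy in electronic energy between the separate, relaxed molecules of the two sides at ωB97M-V/def2-TZVP//B3LYP-D3(BJ)/def2-SVP in the gas phase lies 5.5 kcal/mol over the calculated value.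

Now the starting point of the count. The two partners form a complex, and from there the same saddle point has a 5.4 kcal/mol barrier in electronic energy above the complex of the two partners at ωB97M-V/def2-TZVP//B3LYP-D3(BJ)/def2-SVP in the gas phase. At the geometry's own level, counted from the complex of the two partners the barrier in electronic energy at B3LYP-D3(BJ)/def2-SVP in the gas phase is 8.9 kcal/mol higher than counted from the separated molecules. The depth of the complex is no sharp number here: in a double-zeta basis close partners borrow each other's basis functions, and that lowers both the complex and the transition state by a few kcal/mol against the separated molecules.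

Then the level of theory, geometries untouched: with the saddle point and the minima on both sides kept as optimised at B3LYP-D3(BJ)/def2-SVP, the barrier in electronic energy above the separated molecules in the gas phase comes to -4.2 kcal/mol at B3LYP-D3(BJ)/def2-SVP, -1.3 kcal/mol at ωB97X-D/6-311+G(d,p), -1.3 kcal/mol at ωB97X-D/def2-SVP and -0.6 kcal/mol at ωB97M-V/def2-TZVP. As a shift, going from B3LYP-D3(BJ)/def2-SVP to ωB97X-D/def2-SVP//B3LYP-D3(BJ)/def2-SVP, in electronic energy in the gas phase, raises the barrier, counted from the separated molecules, by 3.0 kcal/mol. With the other basis set, going from B3LYP-D3(BJ)/def2-SVP to ωB97X-D/6-311+G(d,p)//B3LYP-D3(BJ)/def2-SVP, in electronic energy in the gas phase, raises the barrier, counted from the separated molecules, by 3.0 kcal/mol.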